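I read the drawing first. The reactant `C=C/[CH:3]=[N+:1](\[CH2-:9])C` has a vinyl group on C3 and a methyl on N1, and C9 is a methylene end. The other reactant is an alkene, `[CH2:6]=[CH:7]C(F)(F)F` in one member and `[CH2:6]=[CH:7]CC#N` in the other. Its C6 end is a plain methylene. Its C7 end carries the group that varies. Two bonds form: C3-C7 and C9-C6. The product is a ring of five atoms, with N1, C3, C7, C6 and C9 in it. C7 gains a bond, so the change sits right on a reacting atom. The trifluoromethyl group has its carbon directly on C7. The cyanomethyl group puts a methylene between C7 and the cyano group. Everything else is identical.

The forecaster reasoned that pulling electron density out of the C6-C7 double bond should lower the barrier with this partner. It thought the three fluorines would pull strongly on the alkene. It reasoned that the cyano group would act only inductively through the saturated carbon. The forecaster concluded that the trifluoromethyl member should have the lower barrier and that repulsion should trim the gap without overturning it.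

What follows is electronic energy at ωB97M-V/def2-TZVP on geometries from B3LYP-D3(BJ)/def2-SVP in the gas phase wherever nothing else is named, with each barrier counted from the separated molecules. The blind forecast that the trifluoromethyl member would have the lower barrier holds: the barrier in electronic energy above the separated molecules at ωB97M-V/def2-TZVP//B3LYP-D3(BJ)/def2-SVP in the gas phase for the cyanomethyl member, -0.5 kcal/mol, is higher than that for the trifluoromethyl member, -4.1 kcal/mol. On the size of the gap, the blind forecast of 2.0 kcal/mol for the gap by which the trifluoromethyl member would lie below the other, both barriers taken in electronic energy above the separated molecules at ωB97M-V/def2-TZVP//B3LYP-D3(BJ)/def2-SVP in the gas phase, came out 1.6 kcal/mol too small, which counts as a hit.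

Now I take the step from one member to the other. In the calculation, the barrier in electronic energy above the separated molecules at ωB97M-V/def2-TZVP//B3LYP-D3(BJ)/def2-SVP in the gas phase of the cyanomethyl member lies 3.6 kcal/mol above that of the trifluoromethyl member. I check the same pair on the geometry level. The barrier in electronic energy above the separated molecules at B3LYP-D3(BJ)/def2-SVP in the gas phase for the cyanomethyl member, -3.3 kcal/mol, is higher than that for the trifluoromethyl member, -7.9 kcal/mol.

I turn to the two transition states. The reacting atoms form a ring of five atoms in each, endo in both members. By bond order is meant the Wiberg bond order in the IAO basis, by charge the IAO charge, at B3LYP-D3(BJ)/def2-SVP.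

C7 carries the group. The next bond to ask about is C3-C7. C3-C7 at the transition state of the trifluoromethyl member, 2.63 Å, is longer than that bond at the transition state of the cyanomethyl member, 2.55 Å. Its partner is C9-C6. C9-C6 at the transition state of the cyanomethyl member, 2.27 Å, is shorter than that bond at the transition state of the trifluoromethyl member, 2.35 Å. I set the two forming bonds side by side within each member. C3-C7 at the transition state of the trifluoromethyl member, 2.63 Å, is longer than C9-C6, 2.35 Å, and C3-C7 at the transition state of the cyanomethyl member, 2.55 Å, is longer than C9-C6, 2.27 Å.

Now the charge on C7, the atom with the group. The charge on C7 at the transition state of the cyanomethyl member, -0.19 e, is more positive than that at the transition state of the trifluoromethyl member, -0.25 e. The other alkene carbon shows -0.28 e on C6 at the transition state of the trifluoromethyl member, against -0.30 e on C6 at the transition state of the cyanomethyl member. I move to the two ends of the old dipole. The two members are about the same in the charge on C3 and the charge on C9, all at the transition state.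

Where on the path do these structures sit? The transition state is early in both members. And where does the step end? The reaction energy in electronic energy between the separate, relaxed molecules of the two sides at ωB97M-V/def2-TZVP//B3LYP-D3(BJ)/def2-SVP in the gas phase for the cyanomethyl member, -71.1 kcal/mol, is higher than that for the trifluoromethyl member, -72.5 kcal/mol.

Does the C9-C6 distance at the transition state go along with the barrier here?

In this pair the lower barrier in electronic energy above the separated molecules at ωB97M-V/def2-TZVP//B3LYP-D3(BJ)/def2-SVP in the gas phase goes with the longer C9-C6 distance at the transition state.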